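`C[CH:9]=[CH2:5].C[CH2:3][NH:2]O`

A methyl group sits on C3 and another on C9 in the reaction as drawn, `C[CH:9]=[CH2:5].C[CH2:3][NH:2]O>>C/[CH:3]=[N:2]\O.C[CH2:9][CH3:5]`. In this step, as in every member of its class, two carbon-hydrogen bonds form, a carbon-hydrogen bond breaks, a hydrogen-nitrogen bond breaks, a carbon-nitrogen single bond becomes a double bond and a carbon-carbon double bond becomes a single bond; the members are steps that start from two molecules, all from a public data set and recomputed here. The sorting looks at the changing bonds and at which of them share an atom, at nothing beyond in the molecules; the members hold up to 10 non-hydrogen atoms.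

The alkene is propene, `C[CH:9]=[CH2:5]`: C9 carries the methyl group and one hydrogen, and C5, the other end of the double bond, is a methylene end with two hydrogens. The second molecule, `C[CH2:3][NH:2]O`, is a hydroxylamine with an ethyl group on nitrogen. Its C3 is the carbon of that ethyl group bonded to N2; besides the methyl group it carries two hydrogens, one of them H3. N2 carries the hydroxyl group and a single hydrogen, H2. The two hydrogens that leave stand on neighbouring atoms, C3 and N2, and the two carbons that receive them, C9 and C5, are neighbours as well. The C9-H3 and C5-H2 bonds form, and the H3-C3 and H2-N2 bonds break. C3-N2 rises to a double bond and C9-C5 drops to a single bond. At the saddle point the reacting atoms C3, H3, C9, C5, H2 and N2 form a ring of six atoms. The products are an oxime, `C/[CH:3]=[N:2]\O`, with C3 now bearing the methyl group and one hydrogen, and propane, `C[CH2:9][CH3:5]`, with a new hydrogen on each of C9 and C5.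

The geometries come from B3LYP-D3(BJ)/def2-SVP; the barriers, electronic energies in the gas phase, count from the separated molecules. -5.7 kcal/mol: by so much this step's barrier moves from B3LYP/def2-SVP, 37.6 kcal/mol, to B3LYP-D3(BJ)/def2-SVP, 31.9 kcal/mol. In its class, 62 steps computed alike, the same change comes to -5.6 kcal/mol in the median and to between -6.9 kcal/mol and -4.6 kcal/mol in eight of ten: this step lies inside that span. What carries over to a next step computed alike is the barrier at B3LYP/def2-SVP plus the class's median, with an allowance of 1.3 kcal/mol, as an estimate of the barrier at B3LYP-D3(BJ)/def2-SVP: eight of ten or more of the counted steps lay inside. With nothing added this step's barriers at B3LYP/def2-SVP and at B3LYP-D3(BJ)/def2-SVP lie 5.7 kcal/mol apart; the sum with the median, 32.0 kcal/mol, is 0.1 kcal/mol off, within the allowance. The 62 steps counted include this step.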